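The forecaster worked from the drawing alone: the structures, the bonds that change, the level and the medium. Every number of the calculation stayed hidden from it. On the page the reaction is `O=C[C:7]#[N+:1][S-:9].CO[C:8]1=[CH:2]CCCC1=O>>CO[C@@:8]12C(=O)CCC[C@@H:2]1[S:9][N:1]=[C:7]2C=O`. The step drawn here, read from left to right, is a 1,3-dipolar cycloaddition of a nitrile sulfide to an alkene. Partner A is `O=C[C:7]#[N+:1][S-:9]`, which bears N1, C7 and S9, and partner B is `CO[C:8]1=[CH:2]CCCC1=O`, which bears C2 and C8.

Partner A carries a formyl group on C7, with N1 next to C7 and S9 at the far end. Partner B is a six-membered ring holding a ketone. Its methoxy group sits on C8, right beside the ketone carbon, and C8 is double-bonded to C2. Two bonds form, C7-C8 and S9-C2. C8-C2 drops to a single bond, and C7-N1 goes from drawn triple to drawn double. The product holds a new five-membered ring fused to the old six-membered one.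

The forecaster reasoned that the formyl group would make partner A the electrophilic partner. It expected C2 to be the nucleophilic carbon of partner B. It also expected sulfur to accept density readily. The forecaster reasoned that large sulfur would keep S9-C2 long in absolute terms. It reasoned that the same contact would still be relatively advanced. The quaternary centre being built at C8 was thought to hold C7-C8 back. The forecaster expected the carbon-carbon distance to stay shorter than the sulfur-carbon one. The forecaster judged both partners reactive enough to keep the electronic barrier modest. It expected the entropy cost of bringing two molecules together to push the free-energy barrier up. The forecaster concluded that a ring still loose and pi bonds only partly broken would put the transition state near the middle of the path.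

Now to the calculation, which finds a saddle point with a single imaginary frequency of 319i cm-1. Along the path the bonds change in one stage. In that mode, C7-C8 makes up 62% of the stretching of the two forming bonds in the imaginary mode, and S9-C2 makes up 38% of the stretching of the two forming bonds in the imaginary mode.

On the carbon side, the optimised saddle point has a C7-C8 distance of 2.32 Å at the transition state. The forecast of 2.35 Å for C7-C8 came out 0.03 Å too long, which counts as a hit. The sulfur side of the same structure has an S9-C2 distance of 2.55 Å. The forecast of 2.45 Å for S9-C2 came out 0.10 Å too short, which counts as a hit. In the finished ring the two bonds show a C7-C8 distance of 1.55 Å at the product end of the path and an S9-C2 distance of 1.86 Å.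

Next comes the question of how far the bonds have come. By bond order is meant the Wiberg bond order in the IAO basis, by charge the IAO charge, at B3LYP-D3(BJ)/def2-SVP. The saddle point carries C7-C8 with a bond order of 0.25 at the transition state and S9-C2 with a bond order of 0.34. The two drawn multiple bonds stand at C7-N1 with a bond order of 2.06 and C8-C2 with a bond order of 1.41. C7-C8 has made 27% of its change in bond order, and S9-C2 has made 36% of its change in bond order. The two forming bonds have made 32% of their change in bond order on average. The blind forecast that the transition state would be central does not hold: this is an early transition state.

That leaves the energy of the step. Unless something else is named, an energy here is a free energy (low modes after Grimme, 1 atm) at ωB97M-V/def2-TZVP on geometries from B3LYP-D3(BJ)/def2-SVP in the gas phase, and a barrier is counted from the separated molecules. Across the whole step the calculation gives a reaction energy of -33.4 kcal/mol in free energy (low modes after Grimme, 1 atm) between the separate, relaxed molecules of the two sides at ωB97M-V/def2-TZVP//B3LYP-D3(BJ)/def2-SVP in the gas phase. For the climb itself, with the saddle point and the minima on both sides kept as optimised at B3LYP-D3(BJ)/def2-SVP, the barrier in free energy (low modes after Grimme, 1 atm) above the separated molecules in the gas phase comes to 18.1 kcal/mol at B3LYP-D3(BJ)/def2-SVP, 30.2 kcal/mol at B3LYP/6-31G(d), 17.6 kcal/mol at PBE0-D3(BJ)/def2-SVP, 23.8 kcal/mol at ωB97X-D/6-311+G(d,p) and 22.9 kcal/mol at ωB97M-V/def2-TZVP. The blind forecast of 22.0 kcal/mol for the barrier in free energy (low modes after Grimme, 1 atm) above the separated molecules at ωB97M-V/def2-TZVP//B3LYP-D3(BJ)/def2-SVP in the gas phase came out 0.9 kcal/mol too low, which counts as a hit.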